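`FC(F)(F)[C:2]([O:9][CH2:1][CH:3]=[CH2:7])=[S:6]>>FC(F)(F)[C:2](=[O:9])[S:6][CH2:7][CH:3]=[CH2:1]`

`CC(C)[C:2]([O:9][CH2:1][CH:3]=[CH2:7])=[S:6]>>CC(C)[C:2](=[O:9])[S:6][CH2:7][CH:3]=[CH2:1]`

The two reactions drawn here belong to one class: read from left to right, each is a [3,3] rearrangement of an O-allylic thiono compound to the S-allylic thiolo compound, drawn as one step.

The two structures differ at a single position: C2 carries a trifluoromethyl group in the trifluoromethyl member and an isopropyl group in the isopropyl member. In each reactant, C2 holds a double bond to S6 and a single bond to O9. O9 carries an allyl group, which runs from the methylene carbon C1 through C3 to the terminal methylene carbon C7, with the double bond between C3 and C7.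

The drawn change is common to both members. S6-C7 forms and O9-C1 breaks. In the same step, C2-O9 rises to a double bond, S6-C2 drops to a single bond, C1-C3 rises to a double bond, and C3-C7 drops to a single bond.

The varied group is attached to C2, an atom that neither gains nor loses a bond, although its bonds to S6 and O9 change order. C2 stands next to S6, which gains C7, and next to O9, which loses C1.

Each product is a thiolo compound that keeps its group on C2. There, C2 holds a double bond to O9 and a single bond to S6, and S6 carries the allyl group through C7.

The geometries come from the gas phase for both media; at 1.0 kcal/mol or less a gap counts as too close to call; for either member a barrier is the height above the reactant at its lowest located minimum; the barriers are given in electronic energy, all of them at B3LYP-D3(BJ)/def2-SVP. In the gas phase the calculation gives 24.9 kcal/mol for the trifluoromethyl member and 27.6 kcal/mol for the isopropyl member; the gap is 2.7 kcal/mol, and the lower barrier is the trifluoromethyl member's. For the trifluoromethyl member the barrier in a conductor-like polarizable continuum model of acetonitrile is 22.5 kcal/mol, for the isopropyl member it is 26.5 kcal/mol: the trifluoromethyl member has the lower barrier, by 4.0 kcal/mol. The barriers move by -2.4 kcal/mol for the trifluoromethyl member and by -1.1 kcal/mol for the isopropyl member between the gas phase and the conductor-like model of acetonitrile; the isopropyl member's barrier less the trifluoromethyl member's makes a gap of +2.7 kcal/mol before the change and of +4.0 kcal/mol after, a move of 1.3 kcal/mol. Among 155 counted pairs that 135 reactions of the class form, the same change of medium moves a barrier by 1.6 kcal/mol in the median and a pair's gap by 0.5 kcal/mol, sizes without sign; eight of ten gaps move by 1.3 kcal/mol or less; the order that is called in the gas phase, in 83 pairs, stands in the conductor-like model of acetonitrile in 57, is turned round in none and is too close to call in 26; the class's count takes in this pair too. When a further pair of the class is taken up, carry the gap over from the gas phase to the conductor-like model of acetonitrile unchanged and allow 1.3 kcal/mol, which covers eight cases of ten; a single barrier is another matter: its median move, 1.6 kcal/mol, is at least twice the gap's, 0.5 kcal/mol; these numbers leave aside how near the continuum model comes to the truth. Worked on this pair: a move of 1.3 kcal/mol, within the allowance of 1.3 kcal/mol; and the order stands: the lower barrier is the trifluoromethyl member's in the gas phase and in the conductor-like model of acetonitrile.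

How often such an estimate holds was counted on some computed cases of the class; for further cases it may hold less often.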